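The groups at the reacting atoms can be read off the structures in `[CH:7]#[N+:3][NH-:9].CN(Cc1ccccc1)[C:6]#[N:4]>>CN(Cc1ccccc1)[c:6]1[nH:9][n:3][cH:7][n:4]1`. In `[CH:7]#[N+:3][NH-:9]` the chain of three atoms carries hydrogen and nothing else: C7 bears one hydrogen, N9 bears one hydrogen, and N3, in the middle, bears none. The formal charges stand on the two nitrogens, a positive charge on N3 and a negative charge on N9. In `CN(Cc1ccccc1)[C:6]#[N:4]` the substituents all lie at one end of the cyano group. C6 is bonded to an amine nitrogen, and that nitrogen carries a methyl group and a benzyl group, whose methylene carbon joins it to a phenyl ring. N4, at the other end of the cyano group, bears no substituent at all.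

The step drawn here, read from left to right, is a 1,3-dipolar cycloaddition of a nitrile imine to a nitrile.

Two bonds form, and each joins one end of the chain of three atoms to one atom of the cyano group. C7 of the nitrile imine bonds to N4, the bare nitrogen of the nitrile, so C7-N4 is a new bond. N9 bonds to C6, the carbon that carries the amine nitrogen, so N9-C6 is the other new bond. At the saddle point the reacting atoms C7, N3, N9, C6 and N4 form a ring of five atoms. Each atom keeps its old neighbours: N3 stays bonded to both C7 and N9, and C6 stays bonded to N4. C7-N3 is drawn as a triple bond in the nitrile imine, and N4-C6 is drawn as a triple bond in the nitrile. In the product `CN(Cc1ccccc1)[c:6]1[n:4][cH:7][n:3][nH:9]1` both of these are bonds of the triazole ring, and N3-N9 is a ring bond as well. Going round that ring, the atoms stand in the order C6, N9, N3, C7, N4. The hydrogen on N9 and the hydrogen on C7 are both still in place, and the amine nitrogen with its methyl and benzyl groups remains on C6, between N9 and N4 of the ring. How far have C7-N4 and N9-C6 come at the saddle point?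

How far a bond has come means the share that it has made of its change in Wiberg bond order between the path's two ends; energies are electronic, at B3LYP-D3(BJ)/def2-SVP, in the gas phase, counted from the complex of the two partners. This step's barrier is 12.7 kcal/mol and its reaction energy -78.0 kcal/mol. The saddle point in numbers: C7-N4 1.94 Å (bond order 0.37) and N9-C6 2.73 Å (bond order 0.09). At the saddle point the two forming bonds have come 17% of their way on the mean; its class, 47 steps computed alike, has a median of 17%, with eight of ten from 15% to 18%: this step lies at that median. Cut in two at their median reaction energy, -78.0 kcal/mol, these steps stand so: the more downhill half has its saddle points at a median of 17%, the other half at 17%: within a point of each other: in this class the two halves do not part; this step is of the more downhill half. Its class beside two others computed alike, in the order of their median reaction energies; each gives that median and the median of how far the bonds have come at the saddle points: this step's class, 47 steps: -78.0 kcal/mol, 17%; a [4+2] cycloaddition of an alpha-oxoketene with a carbonyl compound to a 1,3-dioxin-4-one, 136 steps: -22.6 kcal/mol, 24%; a [1,5]-sigmatropic shift of a silyl group around a cyclopentadiene ring, 218 steps: +1.8 kcal/mol, 51%. Within 2 points of the median of this step's class: there lie eight of ten or more of its steps, and so much a next step of the class has to allow for.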